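`C[C:9]#[N+:2][O-:4].CO/[CH:3]=[CH:7]/C#N`

The ring of atoms in which the bonds change has five members: C9, N2 and O4 from one molecule, C3 and C7 from the other. Writing this out so I can redraw it cold.

One partner is `CC#[N+][O-]`, labelled `C[C:9]#[N+:2][O-:4]`. It is a three-atom chain with a methyl group on the end: C9 is triple-bonded to N2, and N2 is single-bonded to O4. The formal charges sit on the last two atoms of the chain, plus on N2 and minus on O4. C9 carries the methyl group and has no hydrogen of its own.

The other partner is `CO/C=C/C#N`, labelled `CO/[CH:3]=[CH:7]/C#N`. It is an open chain built around one carbon-carbon double bond. C3 carries a methoxy group and one hydrogen; C7 carries a cyano group and one hydrogen. The methoxy and cyano groups are drawn trans across the double bond.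

Two bonds form. C9-C7 forms and joins the methyl-bearing carbon to the cyano-bearing carbon; O4-C3 forms and joins the oxygen to the methoxy-bearing carbon. C9-N2 drops to a double bond, and C7-C3 drops to a single bond. N2-O4 is drawn single on both sides.

The product is `CO[C@@H]1ON=C(C)[C@H]1C#N`, labelled `CO[C@@H:3]1[O:4][N:2]=[C:9](C)[C@H:7]1C#N`, and it has no formal charges. Its five-membered ring runs C3, O4, N2, C9, C7 and closes back to C3. The methoxy group stays on C3, which is bonded to the ring oxygen. The cyano group stays on C7, between C3 and C9. The methyl group stays on C9, the carbon of the ring's one double bond. C3 and C7 each keep their hydrogen and are drawn as stereocentres.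

This reaction's class has a card, which rests on 33 reactions of our own computing; each is, as drawn, a 1,3-dipolar cycloaddition of a nitrile oxide to an alkene, and has a path that joins its two ends; all of them pair a nitrile oxide with an (E)-1,2-disubstituted alkene, and vary in the group on the nitrile oxide's carbon and in the (E) group on the beta carbon of the unsaturated nitrile. The level is ωB97M-V/def2-TZVP//B3LYP-D3(BJ)/def2-SVP in the gas phase, the energies are electronic, and a barrier counts from the separated molecules. On the card the middle eight tenths of the barriers run from 10.8 kcal/mol to 21.3 kcal/mol, around a median of 14.0 kcal/mol. How far such an estimate carries, the members show: left out in turn and given the median of the others, they are missed by 4.5 kcal/mol on the mean; for 9% of them the estimate lies within two kcal/mol. The card's estimate for this reaction, made without it, comes to 15.1 kcal/mol. Its calculated barrier is 12.1 kcal/mol. Against the card's middle eight tenths this barrier lies inside the span. At 3.0 kcal/mol too high, the estimate's miss is smaller than the card's mean error of 4.5 kcal/mol. At the saddle point, for C9-C7 the card's middle eight tenths run from 2.04 Å to 2.20 Å, the card's estimate is 2.13 Å, the calculated length 2.20 Å; for O4-C3 the card's middle eight tenths run from 2.25 Å to 2.45 Å, the card's estimate is 2.32 Å, the calculated length 2.27 Å. By how far its bonds have changed, this is an early transition state.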